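`Brc1ccc([CH2:1][OH:6])cc1.C1CC1[N:3]=[CH2:5]>>Brc1ccc([CH:1]=[O:6])cc1.C1CC1[NH:3][CH3:5]`

`C1COC([CH2:1][OH:6])O1.C1CC1[N:3]=[CH2:5]>>C1COC([CH:1]=[O:6])O1.C1CC1[NH:3][CH3:5]`

As drawn, from left to right, either reaction is an uncatalysed transfer of two hydrogens from an alcohol to an imine.

The imine is common to both reactions: C5 is a methylene end joined by a double bond to N3, and N3 carries a cyclopropyl ring. Common as well is the reacting part of the alcohol, a carbon C1 that bears O6 and H1, with H6 on O6. In the 4-bromophenyl member and the 1,3-dioxolan-2-yl member alike, two bonds form, H1-C5 and H6-N3, and two break, H1-C1 and O6-H6. C1-O6 rises to a double bond, and C5-N3 drops to a single bond. One group differs, and it stands directly on C1, the atom at which H1-C1 breaks. In the 4-bromophenyl member that group is a six-membered benzene ring with bromine para to C1. In the 1,3-dioxolan-2-yl member it is a saturated five-membered ring of three carbons and two oxygens, joined to C1 through the ring carbon that lies between the two oxygens. The products are an aldehyde, with the varied group still on C1, and a secondary amine, in which N3 bears the former H6 and the cyclopropyl ring and C5 is now a methyl group holding the former H1.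

One set of geometries, from B3LYP-D3(BJ)/def2-SVP, serves both levels; the two barriers have the same kind of zero: the separated molecules; the barriers are given in electronic energy, in the gas phase; which barrier is the lower is said only for gaps over 1.0 kcal/mol.

At B3LYP-D3(BJ)/def2-SVP the calculation gives 17.1 kcal/mol for the 4-bromophenyl member and 18.8 kcal/mol for the 1,3-dioxolan-2-yl member; between the two lies a gap of 1.7 kcal/mol, the 4-bromophenyl member being the lower.

For the 4-bromophenyl member the barrier at ωB97M-V/def2-TZVP is 27.7 kcal/mol, for the 1,3-dioxolan-2-yl member it is 29.7 kcal/mol; the 4-bromophenyl member's is the lower by 2.0 kcal/mol.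

Going from B3LYP-D3(BJ)/def2-SVP to ωB97M-V/def2-TZVP, the barrier of the 4-bromophenyl member moves by +10.6 kcal/mol, that of the 1,3-dioxolan-2-yl member by +10.9 kcal/mol; the 1,3-dioxolan-2-yl member's barrier less the 4-bromophenyl member's makes a gap of +1.7 kcal/mol before the change and of +2.0 kcal/mol after, a move of 0.3 kcal/mol.

Across 192 counted pairs of 189 reactions in this class, by size, the median move is 11.0 kcal/mol for a barrier and 0.3 kcal/mol for a gap, and eight gaps of ten move by 0.7 kcal/mol or less; taken over the 103 pairs whose gap is called at B3LYP-D3(BJ)/def2-SVP: the same order at ωB97M-V/def2-TZVP in 89, the other order in none, too close to call in 14; the class's count takes in this pair too.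

As for a further pair of this class, the estimate of the gap at ωB97M-V/def2-TZVP is the gap at B3LYP-D3(BJ)/def2-SVP, to within 0.7 kcal/mol in eight cases of ten; a barrier by itself moves by 11.0 kcal/mol in the median, at least twice as far as a gap (0.3 kcal/mol); these numbers leave aside how near either level comes to the truth.

The gap of this pair moves by 0.3 kcal/mol, which lies within the 0.7 kcal/mol that covers eight cases of ten; the 4-bromophenyl member has the lower barrier at B3LYP-D3(BJ)/def2-SVP and at ωB97M-V/def2-TZVP alike: the order holds.

How often such an estimate holds was counted on some computed cases of the class; for further cases it may hold less often.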